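`O=c1o[cH:7][cH:6][cH:8][c:3]1F.CO[C:5]#[C:4]C`

One thing changes here, and I pin it down before anything else: the group on C3. In one member it is fluoro, in the other trifluoromethyl. The fluoro reaction is drawn as `O=c1o[cH:7][cH:6][cH:8][c:3]1F.CO[C:5]#[C:4]C>>CO[C:5]1=[C:4](C)[C@:3]2(F)C(=O)O[C@H:7]1[CH:6]=[CH:8]2`. The trifluoromethyl member starts from `O=c1occcc1C(F)(F)F` and meets the same alkyne, `CC#COC`.

Now I read the drawing. Two bonds form: C3-C4 and C7-C5. The changed group therefore sits on an atom that gains a bond. C7 lies across the ring from C3. On one side of the ring stand C8 and C6, on the other the ring oxygen and the carbonyl carbon. Those two atoms stay on as a bridge between C3 and C7. In the product, C8-C6 rises to a double bond, C3-C8 and C6-C7 drop to a single bond, and C4-C5 drops from a triple to a double bond. C4 carries the methyl group and C5 the methoxy group.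

Two questions are open. What does the swap on C3 do to the barrier? And what happens at each new bond?

I take the barrier now. For the energies, read every energy as electronic energy at ωB97M-V/def2-TZVP on geometries from B3LYP-D3(BJ)/def2-SVP in the gas phase unless the sentence names something else, and every barrier as measured from the separated molecules. Going from the trifluoromethyl member to the fluoro member lowers the barrier in electronic energy above the separated molecules at ωB97M-V/def2-TZVP//B3LYP-D3(BJ)/def2-SVP in the gas phase by 4.6 kcal/mol, from 23.6 kcal/mol to 19.0 kcal/mol.

Next I look at the transition states, and I keep the members apart. By bond order is meant the Wiberg bond order in the IAO basis, at B3LYP-D3(BJ)/def2-SVP. I start at C3-C4, the bond on the changed atom. C3-C4 has covered 22% of the way to its product bond order at the transition state of the fluoro member. C3-C4 has covered 17% of the way to its product bond order at the transition state of the trifluoromethyl member.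

I turn to C7-C5, the new bond across the ring. The share of its change in bond order that C7-C5 has made at the transition state of the fluoro member, 40%, is smaller than that at the transition state of the trifluoromethyl member, 60%.

Which new bond has come further within each member? At the transition state of the fluoro member, C3-C4 is less advanced than C7-C5. C7-C5 is further along than C3-C4 at the transition state of the trifluoromethyl member.

Now I take both new bonds at once. The mean share of their change in bond order that the two forming bonds have made at the transition state of the trifluoromethyl member, 38%, is larger than that at the transition state of the fluoro member, 31%. Where does that place the saddle point on the path? The transition state is early in both members.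

How evenly do the two bonds change? The synchronicity at the transition state of the trifluoromethyl member, 0.44, is smaller than that at the transition state of the fluoro member, 0.71.

Where does each step end? The reaction energy in electronic energy between the separate, relaxed molecules of the two sides at ωB97M-V/def2-TZVP//B3LYP-D3(BJ)/def2-SVP in the gas phase for the fluoro member, -47.1 kcal/mol, is lower than that for the trifluoromethyl member, -45.4 kcal/mol.

One question remains. Does the share made by C7-C5 go along with the barrier in this pair?

In this pair the lower barrier in electronic energy above the separated molecules at ωB97M-V/def2-TZVP//B3LYP-D3(BJ)/def2-SVP in the gas phase goes with the smaller share of its change in bond order that C7-C5 has made at the transition state.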